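The ring of atoms in which the bonds change can be traced in the reaction `CC[C:6]([CH:4]=[CH2:8])=[CH2:1].CC(=O)OC[CH:7]=[O:2]>>CC[C:6]1=[CH:4][CH2:8][C@H:7](COC(C)=O)[O:2][CH2:1]1`. At the saddle point the reacting atoms form a ring of six atoms: C8, C4, C6 and C1 from the diene, and C7 and O2 from the heterodienophile. The step drawn here, read from left to right, is a hetero-Diels-Alder reaction of a diene with a heterodienophile. The drawing fixes which ends meet: C7 is joined to C8, and O2 is joined to C1. Two bonds form, C8-C7 and C1-O2. C4-C6 rises to a double bond. C8-C4 drops to a single bond, C6-C1 drops to a single bond, and C7-O2 drops to a single bond. The product is a six-membered ring containing one oxygen atom, with the ethyl group on C6 and the acetoxymethyl group on C7. The transition state is exo, with the acetoxymethyl group as the reference.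

The saddle point and the minima on both sides were optimised at B3LYP-D3(BJ)/def2-SVP, and each further level is a single point on those geometries. How high is the barrier at the level of the geometry, what is the energy of the whole reaction, and how far do these numbers differ at the two further levels? Unless something else is named, barriers are counted from the separated molecules and given in electronic energy, in the gas phase, at B3LYP-D3(BJ)/def2-SVP. The step has a barrier that comes to 17.8 kcal/mol in electronic energy above the separated molecules at B3LYP-D3(BJ)/def2-SVP in the gas phase. Between its two sides, the calculation finds a reaction energy that comes to -29.9 kcal/mol in electronic energy between the separate, relaxed molecules of the two sides at B3LYP-D3(BJ)/def2-SVP in the gas phase.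

What do the single points at ωB97M-V/def2-TZVP give? The step now has a barrier that comes to 25.6 kcal/mol in electronic energy above the separated molecules at ωB97M-V/def2-TZVP//B3LYP-D3(BJ)/def2-SVP in the gas phase. Its two sides are separated by a reaction energy that comes to -28.6 kcal/mol in electronic energy between the separate, relaxed molecules of the two sides at ωB97M-V/def2-TZVP//B3LYP-D3(BJ)/def2-SVP in the gas phase. With B3LYP-D3(BJ)/def2-SVP as the reference, ωB97M-V/def2-TZVP//B3LYP-D3(BJ)/def2-SVP gives a barrier, counted from the separated molecules, that is 7.8 kcal/mol higher, in electronic energy in the gas phase.

The remaining level is ωB97X-D/6-311+G(d,p), and the same two questions apply to it. Its single points yield a barrier that comes to 25.2 kcal/mol in electronic energy above the separated molecules at ωB97X-D/6-311+G(d,p)//B3LYP-D3(BJ)/def2-SVP in the gas phase. For the two sides of the step, they yield a reaction energy that comes to -29.0 kcal/mol in electronic energy between the separate, relaxed molecules of the two sides at ωB97X-D/6-311+G(d,p)//B3LYP-D3(BJ)/def2-SVP in the gas phase. With B3LYP-D3(BJ)/def2-SVP as the reference, ωB97X-D/6-311+G(d,p)//B3LYP-D3(BJ)/def2-SVP gives a barrier, counted from the separated molecules, that is 7.4 kcal/mol higher, in electronic energy in the gas phase.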